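The bonds to look for in `COc1cccc([C:3]2=[C:2](Cl)[CH2:1][O:7][C:5](=O)[CH2:9]2)c1>>COc1cccc([C:3]([C:2](Cl)=[CH2:1])=[CH2:9])c1.O=[C:5]=[O:7]` are C9-C5 and C1-O7, and both of them break.

The step drawn here, read from left to right, is a retro-hetero-Diels-Alder loss of carbon dioxide from a 3,6-dihydro-2-pyranone to a diene.

For a bench chemist the reactant is a familiar sort of drawing: a six-membered ring with one oxygen in it, an ester closed on itself, with a chlorine and an aryl group on its one carbon-carbon double bond. Go round that ring from the double bond. C3 holds the aryl group, a benzene ring with a methoxy group meta to the point of attachment. C2, its partner across the double bond, holds the chlorine. C1 is a methylene group between C2 and the ring oxygen O7. O7 is bonded to C5, the carbonyl carbon, whose other oxygen stands outside the ring. C9 is the other methylene group, and it links C5 back to C3.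

Breaking C9-C5 and C1-O7 cuts the ring in two places, leaving a chain of four carbons, C9, C3, C2 and C1, and a fragment made of C5 with its two oxygens. No bond forms between atoms that were apart: beyond the two cuts, all that changes is bond order between neighbours. In the small fragment, O7-C5 rises to a double bond, and it leaves as carbon dioxide, `O=C=O`. In the chain, C9-C3 rises to a double bond, C2-C1 rises to a double bond, and C3-C2 drops to a single bond. That chain is the diene `[CH2:1]=[C:2](Cl)[C:3](=[CH2:9])c1cccc(OC)c1`, with methylene ends at C1 and C9, each still holding its two hydrogens, the chlorine on C2 and the aryl group on C3.

Counted from the reactant at its lowest located minimum: electronic energies, gas phase, geometries from B3LYP-D3(BJ)/def2-SVP throughout. 40.7 kcal/mol at B3LYP/def2-SVP, 39.2 kcal/mol at B3LYP-D3(BJ)/def2-SVP: this step's barrier moves by -1.5 kcal/mol between the two. The 476 steps of its class computed alike show -1.0 kcal/mol in the median for that change, eight of ten between -1.7 kcal/mol and -0.1 kcal/mol: this step lies inside that span. What to allow for on a next step of this class computed alike: 0.9 kcal/mol around the barrier at B3LYP/def2-SVP with the class's median added, as in eight of ten or more of these steps. For this step the sum is 39.7 kcal/mol and the barrier at B3LYP-D3(BJ)/def2-SVP 39.2 kcal/mol: 0.5 kcal/mol apart, within the allowance.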